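Which groups sit on the reacting atoms of `COC(=O)CC[C@H:6]([CH3:4])[N+:9](C)(C)[O-:2]>>COC(=O)CC[CH:6]=[CH2:4].C[N:9](C)[OH:2]`? C6 bears one hydrogen, the nitrogen N9 and a chain of two methylene groups that ends in the ester group. C4, its neighbour, is a methyl group that carries H4. N9 bears two further methyl groups and the oxygen O2, with a formal positive charge on N9 and a formal negative charge on O2.

What must change? H4-O2 forms, while H4-C4 and C6-N9 break, and C4-C6 gains double-bond character.

As drawn, from left to right, this step is a Cope elimination.

What might the structures alone lead one to anticipate? The forecaster pictured a cyclic elimination with bond making and bond breaking well synchronized. The forecaster reasoned that the ester group was too remote to activate or deactivate the step. The forecaster thought that O2 would act as a strong internal base. A hydrogen on a methyl carbon should cost somewhat more than one on a substituted carbon.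

And the energy of the whole step? The forecaster reasoned that the neutral products would relieve the charge separation of the reactant. The new oxygen-hydrogen bond should make up for the lost carbon-hydrogen bond. A weak carbon-nitrogen bond would be traded for a carbon-carbon pi bond. The forecaster concluded that the step would be exothermic.

How high is the barrier?

The setting, unless another is named: electronic energy, ωB97M-V/def2-TZVP//B3LYP-D3(BJ)/def2-SVP, the gas phase, with a barrier measured from the reactant at its lowest located minimum.

The calculation finds a 26.4 kcal/mol barrier at ωB97M-V/def2-TZVP//B3LYP-D3(BJ)/def2-SVP in the gas phase, in electronic energy, above the reactant at its lowest located minimum. The blind forecast of 28.0 kcal/mol for the barrier in electronic energy above the reactant at its lowest located minimum at ωB97M-V/def2-TZVP//B3LYP-D3(BJ)/def2-SVP in the gas phase proved 1.6 kcal/mol too high, which counts as a hit.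

From where else can the count begin? The minimum at the reactant end of the path is a starting point of its own, and from it the path shows a 26.3 kcal/mol barrier at ωB97M-V/def2-TZVP//B3LYP-D3(BJ)/def2-SVP in the gas phase, in electronic energy, above the minimum at the reactant end of the path.

How far does the number move with the level? Level after level on the same structures (the saddle point and the minima on both sides, from B3LYP-D3(BJ)/def2-SVP), the barrier in electronic energy above the reactant at its lowest located minimum in the gas phase reads 19.6 kcal/mol at B3LYP-D3(BJ)/def2-SVP, 26.7 kcal/mol at M06-2X/6-311+G(d,p), 22.0 kcal/mol at PBE0-D3(BJ)/def2-TZVP, 23.9 kcal/mol at ωB97X-D/def2-SVP and 26.4 kcal/mol at ωB97M-V/def2-TZVP. Three of those readings can be taken one at a time. First, set against B3LYP-D3(BJ)/def2-SVP, M06-2X/6-311+G(d,p)//B3LYP-D3(BJ)/def2-SVP raises the barrier, counted from the reactant at its lowest located minimum, by 7.1 kcal/mol; both barriers are in electronic energy in the gas phase. Second, set against B3LYP-D3(BJ)/def2-SVP, PBE0-D3(BJ)/def2-TZVP//B3LYP-D3(BJ)/def2-SVP raises the barrier, counted from the reactant at its lowest located minimum, by 2.4 kcal/mol; both barriers are in electronic energy in the gas phase. Third, set against B3LYP-D3(BJ)/def2-SVP, ωB97X-D/def2-SVP//B3LYP-D3(BJ)/def2-SVP raises the barrier, counted from the reactant at its lowest located minimum, by 4.3 kcal/mol; both barriers are in electronic energy in the gas phase.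

What does a continuum around the molecule do? The barrier, counted from the reactant at its lowest located minimum, rises by 3.4 kcal/mol on the way from the gas phase into a conductor-like polarizable continuum model of acetonitrile, at B3LYP-D3(BJ)/def2-SVP, in electronic energy. With the second model of that solvent, the barrier, counted from the reactant at its lowest located minimum, rises by 2.1 kcal/mol on the way from the gas phase into the SMD (solvation model based on density) continuum model of acetonitrile, at B3LYP-D3(BJ)/def2-SVP, in electronic energy. For the other solvent, the barrier, counted from the reactant at its lowest located minimum, rises by 1.7 kcal/mol on the way from the gas phase into a conductor-like polarizable continuum model of toluene, at B3LYP-D3(BJ)/def2-SVP, in electronic energy. And with its second model, the barrier, counted from the reactant at its lowest located minimum, moves by 0.4 kcal/mol on the way from the gas phase into the SMD (solvation model based on density) continuum model of toluene, at B3LYP-D3(BJ)/def2-SVP, in electronic energy: the two values count as about the same.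

Where does the step lead? The path has a reaction energy of 2.3 kcal/mol at ωB97M-V/def2-TZVP//B3LYP-D3(BJ)/def2-SVP in the gas phase, in electronic energy, between the minima at the two ends of the path. The same path shows a reaction energy of -1.4 kcal/mol at B3LYP-D3(BJ)/def2-SVP in the gas phase, in electronic energy, between the minima at the two ends of the path. The two sides show a reaction energy of 8.0 kcal/mol at ωB97M-V/def2-TZVP//B3LYP-D3(BJ)/def2-SVP in the gas phase, in electronic energy, between the separate, relaxed molecules of the two sides. The blind forecast of -8.0 kcal/mol for the reaction energy in electronic energy between the separate, relaxed molecules of the two sides at ωB97M-V/def2-TZVP//B3LYP-D3(BJ)/def2-SVP in the gas phase proved 16.0 kcal/mol too low.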